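I begin with what the forecaster had in front of it. It could see the two structures, the bonds that change, the level, the medium and the question asked. Every number of the calculation stayed hidden from it. So I start from the drawing, as it did.

The step as drawn is `C=C[N:4]=[N+:6]=[N-:1].CCC/[CH:2]=[CH:5]/C>>C=C[N:4]1[N:6]=[N:1][C@@H:2](CCC)[C@@H:5]1C`. As drawn, from left to right, this step is a 1,3-dipolar cycloaddition of an azide to an alkene. Partner A is `C=C[N:4]=[N+:6]=[N-:1]`, which bears N1, N4 and N6, and partner B is `C/[CH:5]=[CH:2]/CCC`, which bears C2 and C5.

I read the atoms one at a time. N4 carries the vinyl group. N6 is the middle nitrogen. N1 is the terminal nitrogen. On the alkene, C5 carries a methyl group and C2 carries a propyl group. Two bonds form: N4-C5 and N1-C2. N4, N6, N1, C2 and C5 end up in a ring of five atoms. C5-C2 drops to a single bond, and N4-N6 drops to a single bond. That much is settled by the drawing alone. I commit to it and go on to the reasoning.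

Lengths are the first thing to retell. The forecaster expected the two forming bonds to have similar lengths with a slight difference. The forecaster reasoned that N4 was the more nucleophilic end of the azide. It expected N4-C5 to be the shorter bond at the transition state and N1-C2 the longer one.

The height is the second thing. The forecaster reasoned that the alkene was a poor dipolarophile, since its only substituents were alkyl groups. It thought the vinyl group on N4 would modulate the azide only slightly. The forecaster concluded that neither molecule would help the reaction along, and it guessed the barrier from that.

The look of the transition state is the third thing. The forecaster judged the step exothermic, with partly formed bonds at the top of the path. It expected the transition state to sit centrally on the path.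

That is the whole forecast. I turn to the calculation now, one item at a time.

The path runs in one stage.

I take the geometry at the top of the path. The optimised structure has N4-C5 measuring 2.20 Å at the transition state. The forecast of 2.15 Å for N4-C5 proved 0.05 Å too short, which counts as a hit.

For the other forming bond, the calculation has N1-C2 measuring 2.13 Å. The forecast of 2.25 Å for N1-C2 proved 0.12 Å too long, which counts as a hit. But the guess that N4-C5 would be the shorter bond at the transition state does not hold: N1-C2 is the shorter one.

The closed ring has N4-C5 measuring 1.47 Å at the product end of the path and N1-C2 measuring 1.49 Å.

Lengths are done, so I go to the bonds themselves. The bond orders are of Wiberg's kind, in the IAO basis and the charges are IAO charges, at B3LYP-D3(BJ)/def2-SVP. The two forming bonds carry a bond order of 0.29 for N4-C5 at the transition state and a bond order of 0.36 for N1-C2. The bonds already present in the partners carry a bond order of 1.38 for N4-N6, a bond order of 1.52 for C5-C2 and a bond order of 2.09 for N6-N1.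

How far have the new bonds come? N4-C5 has made 30% of its change in bond order, and N1-C2 has made 37% of its change in bond order. The two forming bonds have made 34% of their change in bond order on average. Beside that stands a synchronicity of 0.90 at the transition state. The blind forecast that the transition state would be central does not hold: this is an early transition state.

Now the frontier orbitals. The calculation places the HOMO of partner B at -6.6 eV at B3LYP-D3(BJ)/def2-SVP and the LUMO of partner A at -1.1 eV at B3LYP-D3(BJ)/def2-SVP. The gap from the HOMO of partner A to the LUMO of partner B at B3LYP-D3(BJ)/def2-SVP, 7.3 eV, is larger than the gap from the HOMO of partner B to the LUMO of partner A at B3LYP-D3(BJ)/def2-SVP, 5.5 eV.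

What about charge between the partners? Partner B has given up 0.12 e of charge at the transition state, and partner A has taken up 0.12 e of charge at the transition state.

The energies remain, and I need their convention before I touch one. Unless something else is named, an energy here is an electronic energy at ωB97M-V/def2-TZVP on geometries from B3LYP-D3(BJ)/def2-SVP in the gas phase and a barrier is counted from the separated molecules.

What does it cost to reshape each partner? The electronic distortion energy of partner B at B3LYP-D3(BJ)/def2-SVP in the gas phase, 7.7 kcal/mol, is smaller than that of partner A, 22.1 kcal/mol.

Then the two partners meet. The 22.1 kcal/mol of electronic energy to distort partner A, the 7.7 kcal/mol of electronic energy to distort partner B and the electronic interaction energy of -15.9 kcal/mol between them add up to the barrier of 13.9 kcal/mol in electronic energy above the separated molecules at B3LYP-D3(BJ)/def2-SVP in the gas phase.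

Does the medium move the height? The barrier, counted from the separated molecules, moves by 0.7 kcal/mol on the way from the gas phase into the SMD (solvation model based on density) continuum model of acetonitrile, at B3LYP-D3(BJ)/def2-SVP, in electronic energy: the two values count as about the same.

A second medium gets the same test. The barrier, counted from the separated molecules, moves by 0.7 kcal/mol on the way from the gas phase into the SMD (solvation model based on density) continuum model of toluene, at B3LYP-D3(BJ)/def2-SVP, in electronic energy: the two values count as about the same.

The closure of the ring carries a reaction energy that comes to -34.4 kcal/mol in electronic energy between the separate, relaxed molecules of the two sides at ωB97M-V/def2-TZVP//B3LYP-D3(BJ)/def2-SVP in the gas phase.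

One question is left: how high does the barrier stand? Level after level on the same structures (the saddle point and the minima on both sides, from B3LYP-D3(BJ)/def2-SVP), the barrier in electronic energy above the separated molecules in the gas phase reads 13.9 kcal/mol at B3LYP-D3(BJ)/def2-SVP, 19.6 kcal/mol at M06-2X/6-311+G(d,p), 23.0 kcal/mol at M06-2X/def2-TZVP, 22.1 kcal/mol at ωB97X-D/def2-TZVP and 20.5 kcal/mol at ωB97M-V/def2-TZVP. The blind forecast of 21.0 kcal/mol for the barrier in electronic energy above the separated molecules at ωB97M-V/def2-TZVP//B3LYP-D3(BJ)/def2-SVP in the gas phase proved 0.5 kcal/mol too high, which counts as a hit.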